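Take the bonds to be made and broken, atom label by atom label, in `C[C:1](C[C@@H:5](N)[CH:7]=O)=[O:4]>>C[C:1]1([O:4][CH:7]=O)C[CH:5]1N`. The steps classed with this one are steps that start from one molecule, taken from two public data sets and computed anew; they share one pattern of bonds with it: a carbon-carbon bond forms, a carbon-oxygen bond forms, a carbon-carbon bond breaks and a carbon-oxygen double bond becomes a single bond. In the steps of one class the same bonds change and the same ones share an atom; the members have at most 10 non-hydrogen atoms.

What is the reactant? You have an open chain of five carbons, with a ketone at C1 and an aldehyde at the other end, C7. Between them stand a methylene group and C5, the one stereocentre as drawn, which carries an amino group and a hydrogen. C1 carries a methyl group and is double-bonded to O4. C7 carries a hydrogen and its own oxygen, and it is bonded to C5. Which bonds change? C5-C1 forms, C7-O4 forms, C5-C7 breaks, and C1-O4 drops to a single bond. What do the reacting atoms form at the saddle point? A ring of four atoms: C5, C1, O4 and C7.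

And what is new in the product? C5 and C1 are already linked through the methylene group, so the new bond closes a cyclopropane ring. C1 now bears the methyl group and O4, and O4 links that ring to C7, which makes a formate ester.

The geometries come from B3LYP-D3(BJ)/def2-SVP; the barriers, electronic energies in the gas phase, count from the minimum at the reactant end of the path. Between B3LYP-D3(BJ)/def2-SVP and ωB97M-V/def2-TZVP this step's barrier moves by +4.6 kcal/mol: from 68.0 kcal/mol to 72.6 kcal/mol. Eight of ten of the 119 steps of its class computed alike show a move between -3.0 kcal/mol and +3.2 kcal/mol, with a median of -0.3 kcal/mol: this step lies over the upper end of that span. The class's median move is small, -0.3 kcal/mol, so it is the allowance that counts; the barrier at ωB97M-V/def2-TZVP of a next step computed alike is estimated by its barrier at B3LYP-D3(BJ)/def2-SVP with the class's median added, give or take 3.5 kcal/mol: it held in eight of ten or more of these steps. 4.6 kcal/mol is this step's miss with nothing added, 4.9 kcal/mol its miss with the median added (68.0 kcal/mol gives 67.7 kcal/mol, against 72.6 kcal/mol at ωB97M-V/def2-TZVP); the second is outside the allowance; here the barrier at B3LYP-D3(BJ)/def2-SVP taken as it is lies nearer than the sum. The 119 steps counted include this step.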